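`N[CH:5]([CH:4]=O)[NH:8][CH3:3]`

Read as drawn, the reactant gathers its reacting groups around one carbon. C5 bears a free amino group, the formyl carbon C4 and the nitrogen N8, while N8 in turn carries the methyl carbon C3. C4 also holds the carbonyl oxygen. The reaction as drawn is `N[CH:5]([CH:4]=O)[NH:8][CH3:3]>>[H]/[N:8]=[CH:5]/N.O=[CH:4][CH3:3]`. The methyl carbon leaves N8 and ends on C4: C3-C4 forms, C3-N8 breaks and C5-C4 breaks, while C5-N8 rises to a double bond. The amino group on C5 stands outside the list of changing bonds. One fragment keeps C5, N8 and the amino group, and the other holds C4, its oxygen and C3. At the transition state the reacting atoms form a ring of four atoms.

From the structures one would expect a costly shift. The forecaster reasoned that a methyl group would offer no lone pair or pi system to stabilise a bridge between two atoms. Some relief should come from the nitrogen lone pair pushing into C5-N8 and from the carbonyl oxygen accepting electron density. The forecaster judged that the barrier would lie above typical pericyclic values but below a simple homolysis. The forecaster argued that the nitrogen lone pair would expel the methyl group toward the carbonyl carbon. C3-N8 should therefore stretch ahead of C5-C4, which should rupture only once weakened. The forecaster concluded that a distinct later phase of carbon-carbon cleavage would give a path in two stages through one saddle. The transition state should sit midway, with the methyl group caught in transfer.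

Now the path itself. What follows is electronic energy at B3LYP-D3(BJ)/def2-SVP in the gas phase wherever nothing else is named, with each barrier counted from the minimum at the reactant end of the path. By bond order is meant the Wiberg bond order in the IAO basis. The bonds to watch on the climb are C3-N8 and C3-C4. At 24% of the stretch of the path in which the bonds change the electronic energy at B3LYP-D3(BJ)/def2-SVP in the gas phase is 70.5 kcal/mol above the minimum at the reactant end of the path, with C3-C4 at 2.31 Å (bond order 0.13), C5-C4 at 1.54 Å (0.89), C3-N8 at 2.14 Å (0.75).

Where does the transition state lie? The transition state comes at 53% of the stretch of the path in which the bonds change. The blind forecast that the transition state would be central holds: judged by how far the bond changes have come at the transition state, 51% on average (under 40% early, over 60% late), the transition state is central; the per cent of the stretch says where it lies on the way, which is another measure.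

How high is that saddle? The calculation gives a barrier in electronic energy above the minimum at the reactant end of the path at ωB97M-V/def2-TZVP//B3LYP-D3(BJ)/def2-SVP in the gas phase that comes to 94.4 kcal/mol. Right beside it stands a barrier in electronic energy above the minimum at the reactant end of the path at B3LYP-D3(BJ)/def2-SVP in the gas phase that comes to 90.2 kcal/mol. The blind forecast of 55.0 kcal/mol for the barrier in electronic energy above the minimum at the reactant end of the path at B3LYP-D3(BJ)/def2-SVP in the gas phase lies 35.2 kcal/mol under the calculated value.

Do the bonds change together or one after the other? The blind forecast that C3-N8 would change before C5-C4 along the path holds: along the path C5-C4 lags behind C3-N8. C3-N8 reaches half of its change at 42% of the stretch of the path in which the bonds change, and C5-C4 reaches half of its change at 60% of that stretch. For the new bond, C3-C4 reaches half of its change at 56% of that stretch. At the transition state, C5-C4 is less advanced than C3-N8, and at the transition state, C3-N8 is further along than C3-C4. Concerning the form of the path, the blind forecast that the path would run in two stages does not hold: the path has a single stage.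

Then the bond to look at is C5-C4. At 100% of the stretch of the path in which the bonds change the electronic energy at B3LYP-D3(BJ)/def2-SVP in the gas phase is 23.3 kcal/mol above the minimum at the reactant end of the path, with C3-C4 at 1.59 Å (bond order 0.96), C5-C4 at 2.20 Å (0.08), C3-N8 at 2.44 Å (0.01). The point at 100% of that stretch is not the path's end: its energy stands 29.6 kcal/mol above the minimum at the product end of the path. The step has a reaction energy of -6.3 kcal/mol in electronic energy between the minima at the two ends of the path at B3LYP-D3(BJ)/def2-SVP in the gas phase.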